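I begin at the reactant end: two molecules, each intact. The reaction as drawn is `O=[C:5]=[C:4](Cl)Cl.CC(C)(CC#N)[C:9]#[CH:1]>>CC(C)(CC#N)[C:9]1=[CH:1][C:5](=O)[C:4]1(Cl)Cl`. As drawn, from left to right, this step is a [2+2] cycloaddition of a ketene with an alkyne to a cyclobutenone.

I take the partners one at a time. In `O=[C:5]=[C:4](Cl)Cl`, C5 carries the oxygen and a double bond to C4. C4 carries two chlorines. In `CC(C)(CC#N)[C:9]#[CH:1]`, C9 and C1 share a triple bond. C1 is the terminal carbon and keeps its hydrogen. C9 stands on a carbon with two methyl groups and a methylene that bears the cyano group.

Now I read the right side. The product `CC(C)(CC#N)[C:9]1=[CH:1][C:5](=O)[C:4]1(Cl)Cl` holds a four-membered ring. Two bonds form: C4-C9 and C5-C1. C4-C5 drops to a single bond. C1-C9 is triple on the left and double on the right. The two chlorines stay on C4. The oxygen stays on C5. I commit to that map of the atoms and move on.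

I fix my terms: unless something else is named, barriers are counted from the complex of the two partners and given in electronic energy, in the gas phase, at B3LYP-D3(BJ)/def2-SVP. I fix the language of bonds as well: the charges are IAO charges and the bond orders are of Wiberg's kind, in the IAO basis.

Two new bonds, one path. Do C4-C9 and C5-C1 change together or one after the other? Along the path C5-C1 changes before C4-C9. The path runs in one stage.

Now I walk the path from the reactant end. Where does the transition state lie? 19% of the stretch of the path in which the bonds change lies before the transition state. The atoms I watch there are C5 and C1, then C4 and C9. Once 19% of the stretch of the path in which the bonds change lies behind, the electronic energy at B3LYP-D3(BJ)/def2-SVP in the gas phase has come to 15.2 kcal/mol above the complex of the two partners; C4-C9 measures 2.85 Å (bond order 0.09), C5-C1 measures 1.80 Å (0.48).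

How high is the barrier? The calculation gives a 15.2 kcal/mol barrier in electronic energy above the complex of the two partners at B3LYP-D3(BJ)/def2-SVP in the gas phase. Beside it stands an 18.2 kcal/mol barrier in electronic energy above the complex of the two partners at ωB97M-V/def2-TZVP//B3LYP-D3(BJ)/def2-SVP in the gas phase.

Which of the two new bonds has come further at the transition state? C5-C1 is further along than C4-C9 at the transition state. Is this transition state early or late? Early or late is judged here by the bond orders: on average the two forming bonds have come 28% of their way at the transition state (early under 40%, late over 60%), which makes it early; the place on the way, in per cent of the stretch, is a second measure.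

I move on along the path. C5-C1 and C4-C9 are still my two bonds. Once 76% of the stretch of the path in which the bonds change lies behind, the electronic energy at B3LYP-D3(BJ)/def2-SVP in the gas phase has come to 2.8 kcal/mol above the complex of the two partners; C4-C9 measures 2.11 Å (bond order 0.62), C5-C1 measures 1.51 Å (0.94). The path goes on beyond the point at 76% of that stretch: the energy there is still 55.8 kcal/mol above the minimum at the product end of the path. Over the whole step the calculation arrives at a reaction energy of -53.0 kcal/mol in electronic energy between the minima at the two ends of the path at B3LYP-D3(BJ)/def2-SVP in the gas phase.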